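Question: in `COc1ccc([N:1]2[C:6](=O)[CH2:5][C:7]2(C)C)cc1>>COc1ccc([N:1]=[C:6]=O)cc1.C[C:7](C)=[CH2:5]`, what does it take to break C5-C6 and C7-N1?

The step drawn here, read from left to right, is a [2+2] cycloreversion of a beta-lactam to an alkene and an isocyanate.

The reactant, `COc1ccc([N:1]2[C:6](=O)[CH2:5][C:7]2(C)C)cc1`, has one four-membered ring, made of N1, C6, C5 and C7. N1 is the ring nitrogen, an amide nitrogen, and it carries a phenyl ring with a methoxy group in the para position. C6 is the carbonyl carbon of the lactam, singly bonded to N1 and to C5 and doubly bonded to its oxygen. C5 is a methylene carbon with two hydrogens, singly bonded to C6 and to C7. C7 is a quaternary carbon: beyond C5 and N1 it bears two methyl groups.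

With C5-C6 and C7-N1 gone, the ring is open and two separate molecules stand in its place. One of them, `COc1ccc([N:1]=[C:6]=O)cc1`, is the isocyanate: N1-C6 rises to a double bond, C6 now bears two double bonds, one to N1 and one to its oxygen, and N1 bears the aryl group and C6 alone. The other, `[CH2:5]=[C:7](C)C`, is the alkene: C5-C7 rises to a double bond, which joins a terminal methylene, C5, to C7 with its two methyl groups.

The class here is one where one molecule passes through the saddle point; the barriers stand above the reactant at its lowest located minimum, and B3LYP-D3(BJ)/def2-SVP supplied energies, geometries and harmonic frequencies, for an ideal gas at 298.15 K and 1 atm. Zero-point energy, thermal enthalpy and entropy all change on the way up; the first two changes, and minus the temperature times the third, make the electronic barrier a free energy of activation. In free energy the barrier of this step reads 43.3 kcal/mol, in electronic energy 45.9 kcal/mol: they differ by the correction, -2.6 kcal/mol. -0.2 kcal/mol is the entropy term by itself: translation and nearly all rotation of the single molecule carry through to the saddle point unchanged. 46 steps counted for the class: a median correction of -3.9 kcal/mol, four in five between -4.8 kcal/mol and -2.3 kcal/mol; this step's correction lies inside that range. The rule to carry over: electronic barrier less 3.9 kcal/mol gives the barrier in free energy, within 1.6 kcal/mol for at least four in five counted steps. Applied here the rule yields 42.0 kcal/mol, the calculation 43.3 kcal/mol; that leaves 1.3 kcal/mol, which is inside the margin.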